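`C[C:8](C)=[N+:7](C(F)(F)F)[BH3-:3]>>C[CH:8](C)[N:7](C(F)(F)F)[BH2:3]`

`C[C:8](C)=[N+:7](C1CC1)[BH3-:3]>>C[CH:8](C)[N:7](C1CC1)[BH2:3]`

The two reactions shown share their class: either one, taken from left to right as drawn, is a hydride shift from boron to carbon in the Lewis adduct of a borane and an imine.

The same four atoms react in both: boron B3, hydrogen H3, nitrogen N7 and carbon C8. The left-hand side of each reaction is a single molecule with two formal charges. B3 carries three hydrogens, H3 among them, and the formal negative charge. N7, bonded to B3, carries the formal positive charge and a double bond to C8, which bears two methyl groups. The right-hand side of each is a single molecule free of formal charges, with two hydrogens on B3 and the former H3 on C8. The H3-C8 bond is new, the B3-H3 bond is gone, and C8-N7 drops to a single bond. The one changed group is the third substituent on N7: a trifluoromethyl group in the trifluoromethyl member, a cyclopropyl group in the cyclopropyl member. On both sides of each reaction, this group stands directly on N7, an atom whose bonds change.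

Reactants and products keep the structures optimised at B3LYP-D3(BJ)/def2-SVP, at whichever level their energy is computed; what is compared throughout is the electronic reaction energy in the gas phase; one definition serves both members: right-hand side less left-hand side, taken between the reactant and the product, each at its lowest located minimum; a difference of 1.0 kcal/mol or less is too close to call; above that, the lower reaction energy is the more negative or less positive one.

For the reaction energy at B3LYP/def2-SVP the calculation returns -34.1 kcal/mol for the trifluoromethyl member and -24.2 kcal/mol for the cyclopropyl member: a difference of 9.9 kcal/mol, and the trifluoromethyl member lies lower.

The trifluoromethyl member has a reaction energy of -34.0 kcal/mol at B3LYP-D3(BJ)/def2-SVP, the cyclopropyl member one of -24.1 kcal/mol; the difference comes to 9.9 kcal/mol, and the lower value belongs to the trifluoromethyl member.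

On paper, the cyclopropyl member's reaction forwards and the trifluoromethyl member's backwards add up to an exchange, whose energy is the cyclopropyl member's reaction energy less the trifluoromethyl member's.

As the level changes, the trifluoromethyl member's reaction energy shifts by +0.1 kcal/mol, the cyclopropyl member's by +0.1 kcal/mol; the difference is +9.9 kcal/mol both times: unchanged to the tenth.

For this class the count runs over 130 pairs, which draw on 95 reactions: the median shift of a reaction energy is 0.3 kcal/mol in size, the median change of a difference 0.2 kcal/mol; eight in ten differences change by 0.5 kcal/mol or less; a lower member is named at B3LYP/def2-SVP in 83 pairs; at B3LYP-D3(BJ)/def2-SVP that member stays lower in 78, gives way in none, and the call is too close in 5; this pair was itself counted for the class.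

Looking ahead to the next pair of this class, no correction is applied: the difference at B3LYP/def2-SVP is taken over at B3LYP-D3(BJ)/def2-SVP, and eight times out of ten that misses by 0.5 kcal/mol or less; in 78 of the 83 ranked pairs the lower member stays the same; single reaction energies are shifted more, but less than twice as much: 0.3 kcal/mol against 0.2 kcal/mol in the median; the counts compare one setting with the other and give no verdict on either level.

In this pair the difference is the same to the tenth at both settings, within the rule's 0.5 kcal/mol; at B3LYP/def2-SVP as at B3LYP-D3(BJ)/def2-SVP, the lower reaction energy belongs to the trifluoromethyl member.

How often such an estimate holds was counted on some computed cases of the class; for further cases it may hold less often.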